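Let me set out the fork. Two molecules start both paths: `CC[C:4]#[N+:5][CH2-:3]` and `C[C:7](C=O)=[CH2:6]`. In the molecule with nitrogen, C4 carries the ethyl group and a triple bond to N5, and N5 holds the methylene end C3. In the molecule with oxygen, C6 is the bare methylene end of a double bond, and C7 bears a methyl group and the carbonyl group. Two new carbon-carbon bonds must form, one at C3 and one at C4. The double bond offers two ends for them, and that gives two ways to pair the atoms.

I write down one way: `CC[C:4]#[N+:5][CH2-:3].C[C:7](C=O)=[CH2:6]>>CC[C:4]1=[N:5][CH2:3][C@@:7](C)(C=O)[CH2:6]1`. Here C4-C6 forms and C3-C7 forms. C4 is a substituted carbon and C6 is an unsubstituted one, and that gives the path its name: substituted carbon at unsubstituted carbon.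

I write down the other way: `CC[C:4]#[N+:5][CH2-:3].C[C:7](C=O)=[CH2:6]>>CC[C:4]1=[N:5][CH2:3][CH2:6][C@:7]1(C)C=O`. Here C4-C7 forms and C3-C6 forms. Now the substituted carbon C4 meets the substituted carbon C7: substituted carbon at substituted carbon.

Each product is drawn with a five-membered ring. On the one side C6 stands between C4 and C7, and C7 is bonded to C3. On the other side C7 stands next to C4, and C6 next to C3. In both products C6-C7 drops to a single bond, C4-N5 drops to a double bond, and C7 ends up with four carbon neighbours.

Three things stay open. How far have the new bonds come at each transition state? How high is each barrier? Where do the two transition states differ?

I need one convention now: charges are IAO charges and bond orders are Wiberg bond orders in the IAO basis, at B3LYP-D3(BJ)/def2-SVP. The shape comes next. Both transition states are s-trans, with the oxygen of the carbonyl group on the side of its bond to C7 away from the double bond.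

I take the path through C4-C6. C4-C6 stands at 22% of its change in bond order at the transition state of the substituted carbon at unsubstituted carbon path, and C3-C7 stands at 11% of its change in bond order. Now the path through C4-C7. C4-C7 stands at 12% of its change in bond order at the transition state of the substituted carbon at substituted carbon path, and C3-C6 stands at 24% of its change in bond order. I place both saddle points on the path: the transition state is early in both paths.

Now the heights, and with them the terms I count in: unless something else is named, barriers are counted from the separated molecules and given in electronic energy, in the gas phase, at ωB97M-V/def2-TZVP//B3LYP-D3(BJ)/def2-SVP. I set the two paths side by side: the barrier in electronic energy above the separated molecules at ωB97M-V/def2-TZVP//B3LYP-D3(BJ)/def2-SVP in the gas phase on the substituted carbon at unsubstituted carbon path, 0.6 kcal/mol, and that on the substituted carbon at substituted carbon path, -0.2 kcal/mol, are about the same. What gap does that leave? The barrier in electronic energy above the separated molecules at ωB97M-V/def2-TZVP//B3LYP-D3(BJ)/def2-SVP in the gas phase of the substituted carbon at substituted carbon path and that of the substituted carbon at unsubstituted carbon path lie 0.8 kcal/mol apart, which counts as about the same. I commit to the verdict: the substituted carbon at substituted carbon path and the substituted carbon at unsubstituted carbon path lie too close to name a winner.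

Where do the two transition states differ? I go atom by atom through the forming ring. C4 comes up for inspection: the charge on C4 at the transition state of the substituted carbon at substituted carbon path, 0.10 e, is more positive than that at the transition state of the substituted carbon at unsubstituted carbon path, 0.06 e. Now C3, the methylene end: the charge on C3 at the transition state of the substituted carbon at unsubstituted carbon path, -0.24 e, is more positive than that at the transition state of the substituted carbon at substituted carbon path, -0.27 e. And the two ends of the double bond? I read off C6 with a charge of -0.26 e at the transition state of the substituted carbon at unsubstituted carbon path and C7 with a charge of -0.06 e. Beside them stand C6 with a charge of -0.29 e at the transition state of the substituted carbon at substituted carbon path and C7 with a charge of -0.04 e.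

I move on to the two ends of the paths, the products. The reaction energy in electronic energy between the separate, relaxed molecules of the two sides at ωB97M-V/def2-TZVP//B3LYP-D3(BJ)/def2-SVP in the gas phase on the substituted carbon at unsubstituted carbon path, -75.1 kcal/mol, is lower than that on the substituted carbon at substituted carbon path, -74.0 kcal/mol. One comparison remains, for the method behind the geometries: the barrier in electronic energy above the separated molecules at B3LYP-D3(BJ)/def2-SVP in the gas phase on the substituted carbon at unsubstituted carbon path, -3.1 kcal/mol, and that on the substituted carbon at substituted carbon path, -3.9 kcal/mol, are about the same.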